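Which bonds have to be made and broken in `CC(C)/[CH:2]=[S+:5]/[O-:6].C[C:4]#[C:1]C(F)F>>CC(C)[C@H:2]1[S:5][O:6][C:4](C)=[C:1]1C(F)F`? Two bonds form, C2-C1 and O6-C4, and the drawing has none that breaks.

The step drawn here, read from left to right, is a 1,3-dipolar cycloaddition of a sulfine (a thiocarbonyl oxide) to an alkyne. This sulfine has two forms, and this step starts from the one with the larger group on carbon across from the oxygen; its barrier and reaction energy count from that form alone.

What does each molecule bring? The sulfine `CC(C)/[CH:2]=[S+:5]/[O-:6]` offers a chain of three atoms, C2, S5 and O6. C2 is double-bonded to S5, which bears the formal positive charge, and O6, singly bonded to S5, bears the formal negative charge. C2 carries one hydrogen and an isopropyl group. The alkyne `C[C:4]#[C:1]C(F)F` has its triple bond between C1 and C4, with the difluoromethyl group on C1 and a methyl group on C4.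

Which alkyne carbon goes to which end of the chain? The carbon with the isopropyl group takes the carbon with the difluoromethyl group, and the oxygen takes the carbon with the methyl group.

What happens to the multiple bonds? C2-S5 drops to a single bond, and C1-C4 drops to a double bond.

What is new in the product? In `C[C:4]1=[C:1](C(F)F)[C@@H:2](C(C)C)[S:5][O:6]1` a five-membered ring holds S5 and O6 side by side, the formal charges are gone, and C2 is a stereocentre.

Electronic energies in the gas phase, barriers from the complex of the two partners; both levels on geometries from B3LYP-D3(BJ)/def2-SVP.

This step's barrier is 22.7 kcal/mol at B3LYP/def2-SVP and 18.8 kcal/mol at B3LYP-D3(BJ)/def2-SVP: it moves by -3.9 kcal/mol. Of its class 50 steps are computed alike: for them that move has a median of -2.9 kcal/mol, and eight of ten lie between -4.0 kcal/mol and -1.4 kcal/mol: this step lies inside that span. The barrier at B3LYP-D3(BJ)/def2-SVP of a next step computed alike is estimated by its barrier at B3LYP/def2-SVP with the class's median added, give or take 1.5 kcal/mol: the sum lay that near in eight of ten or more of the steps counted. On this step itself the barrier at B3LYP/def2-SVP lies 3.9 kcal/mol from the one at B3LYP-D3(BJ)/def2-SVP; the median added brings it to 19.8 kcal/mol, 1.0 kcal/mol away: within the allowance. This step is one of the 50 steps counted.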